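Question: for the step `C[C:1]1(O)O[CH:4]1[CH:6]=[C:9]=O>>C[C:1]1(O)O[CH:4]=[CH:6][C:9]1=O`, which bonds change, what does the saddle point look like, and how high is the barrier?

Read the reactant `C[C:1]1(O)O[CH:4]1[CH:6]=[C:9]=O` as drawn. C1 and C4 are the two carbons of a three-membered ring whose third member is an oxygen. C1 carries a methyl group and a hydroxy group besides the ring oxygen. C4 carries one hydrogen and is bonded to C6, and C6 is joined by a double bond to C9, the central carbon of a ketene unit, which is itself joined by a double bond to an oxygen. In the product `C[C:1]1(O)O[CH:4]=[CH:6][C:9]1=O` the ring has five members: C1, the ring oxygen, C4, C6 and C9. Setting the two drawings side by side, C1-C4 breaks and C1-C9 forms. C9-C6 drops to a single bond, and C4-C6 rises to a double bond. C9 is a ketone carbon in the product, and the methyl and hydroxy groups remain on C1. The four reacting atoms C1, C4, C6 and C9 make up a ring of four atoms at the transition state, so C1 changes its partner from one end of the three-carbon unit to the other.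

What would one expect from the drawings alone? The forecaster reasoned that the cleavage of the ring bond should be heterolytic in character. It reasoned that positive charge building on C1 would be supported by the lone pairs of the two oxygens and by the methyl group. The forecaster thought that negative charge on C4 could spread through C6 to C9 and the ketene oxygen. From this push and pull the forecaster concluded that the saddle point would be reached mainly by stretching the breaking bond, with the new bond only beginning and still long. The forecaster argued that cleaving such a ring bond should normally be costly, but that the groups on C1 and C4 and the opening of the small ring would bring the cost down to a middling barrier.

Now the geometry of the saddle point. The calculation gives 1.87 Å for C1-C4 and 2.21 Å for C1-C9 at the transition state. On the breaking bond: the forecast of 2.10 Å for C1-C4 is 0.23 Å longer than the calculated value. On the forming bond: the forecast of 2.50 Å for C1-C9 is 0.29 Å longer than the calculated value.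

How far has each bond changed there? For this question, bond orders are Wiberg bond orders in the IAO basis and charges are IAO charges, at B3LYP-D3(BJ)/def2-SVP on the data set's geometries. The calculation gives C1-C4 with a bond order of 0.47 at the transition state and C1-C9 with a bond order of 0.26. Expressed as shares, C1-C4 has made 49% of its change in bond order, and C1-C9 has made 30% of its change in bond order. On the two changing bonds: the blind forecast that C1-C4 would be further along than C1-C9 at the transition state has the numbers leaning in its favour: they put C1-C4 ahead, though not by enough on every measure for a firm call. The two bonds of the three-carbon unit appear as C9-C6 with a bond order of 1.49 at the transition state and C4-C6 with a bond order of 1.22. Where does the charge sit on the carbons that the heterolytic reading concerns? The calculation finds a charge of 0.29 e on C1 and a charge of 0.18 e on C4. As for the position of the saddle point between the two sides, on average the two forming and breaking bonds stand at 40% of their change in bond order, and the saddle point is early.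

Then the energies. For these, the level is B3LYP-D3/TZVP in the gas phase and the energies are given in electronic energy, unless something else is named; a barrier is counted from the reactant as the data set optimised it on its own. The saddle point and the energies, at B3LYP-D3/TZVP, come from the RGD1 data set, which assigned the saddle point to this reaction with a trained classifier and reports no path followed from it at a DFT level; ours, on the data set's geometries, are the bond orders and charges, at B3LYP-D3(BJ)/def2-SVP. The data set lists this step in the opposite direction: the side told here as the reactant is the one that it lists as the product, and the barrier told here is counted from the data set's own energies of the saddle point and of that side. The calculation gives a 52.1 kcal/mol barrier in electronic energy at B3LYP-D3/TZVP in the gas phase (above the reactant as the data set optimised it on its own). On the barrier: the blind forecast of 27.0 kcal/mol for the barrier in electronic energy at B3LYP-D3/TZVP in the gas phase (above the reactant as the data set optimised it on its own) lies 25.1 kcal/mol under the calculated value. Comparing the two sides, the calculation gives a reaction energy in electronic energy at B3LYP-D3/TZVP in the gas phase (between the molecules of the two sides, each as the data set optimised it on its own) that comes to -30.8 kcal/mol. For the way back, from the five-membered ring to the three-membered one, the calculation gives an 82.9 kcal/mol reverse barrier in electronic energy at B3LYP-D3/TZVP in the gas phase (above the product as the data set optimised it on its own).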